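Question: in the step `COC[n:6]1[n:8][c:4](-c2ccccc2)[o:5][c:9]1=O>>COC[N-:6][N+:8]#[C:4]c1ccccc1.O=[C:9]=[O:5]`, which bonds break, which form, and what correction does the count of molecules on the two sides give?

As drawn, from left to right, this step is a loss of carbon dioxide from a 1,3,4-oxadiazol-2(3H)-one to a nitrile imine.

C4-O5 and N6-C9 are the two bonds that have to break, and the drawing shows no new bond between atoms that were apart. The reactant `COC[n:6]1[n:8][c:4](-c2ccccc2)[o:5][c:9]1=O` is one neutral molecule built on a five-membered ring. That ring runs N6, N8, C4, O5, C9 and closes back on N6, and both breaking bonds lie in it. C9 is a carbonyl carbon, its second oxygen standing outside the ring and carrying no label. N6 bears a methoxymethyl group, and C4 bears a phenyl group. With C4-O5 and N6-C9 gone, the ring is divided into two fragments: O5 and C9 with the carbonyl oxygen on one side, and C4, N8 and N6 with their groups on the other. The first fragment is carbon dioxide, `O=[C:9]=[O:5]`, a linear drawing in which C9 is doubly bonded to each oxygen. In it, C9-O5 rises to a double bond. The second fragment is the nitrile imine `COC[N-:6][N+:8]#[C:4]c1ccccc1`, an open chain with no ring left but the phenyl group. C4-N8 is drawn there as a triple bond. N8 carries a formal positive charge, and N6 carries a formal negative charge, which leaves this molecule neutral overall. The product side therefore holds two separate molecules, each of them uncharged.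

Everything here is at B3LYP-D3(BJ)/def2-SVP in the gas phase, the geometries and harmonic frequencies too; both reaction energies are taken between the separate, relaxed molecules of the two sides, the reactant side's energy being taken off the product side's; the class is one in which one molecule becomes two; free energies are for ideal gases at 298.15 K, each species at 1 atm. The electronic reaction energy of this step, 48.0 kcal/mol, becomes 32.2 kcal/mol in free energy: the correction amounts to -15.8 kcal/mol. -13.2 kcal/mol is the entropy term by itself: splitting one molecule into two trades vibration for translation and rotation; zero-point energy and thermal enthalpy make up the other -2.6 kcal/mol of the correction. Taking every class together, over 8,144 computed steps in which one molecule becomes two, none larger than 24 non-hydrogen atoms, -15.1 kcal/mol is the median correction, and from -17.1 kcal/mol to -13.3 kcal/mol lie four in five; so a step of no known class is estimated by its electronic reaction energy less 15.1 kcal/mol, with 2.0 kcal/mol as the margin. That margin comes from the steps counted, most of which lose a small molecule, and does not hold for every class: many steps that split a molecule take off about 18 kcal/mol. In this class by itself 111 steps are counted: a median correction of -16.4 kcal/mol, with four in five from -16.9 kcal/mol to -15.7 kcal/mol; this step's own correction lies inside that range. On a further step of the class the estimate of the reaction energy in free energy is its electronic reaction energy less 16.4 kcal/mol, give or take 0.7 kcal/mol, as far as that range reaches from the median; a margin here is on the correction alone, not on the reaction energy's own accuracy. This step by the coarser rule: 32.9 kcal/mol, against 32.2 kcal/mol from the calculation, a gap of 0.7 kcal/mol, inside that rule's margin of 2.0 kcal/mol. The class's rule on this step: 48.0 kcal/mol less 16.4 kcal/mol gives 31.6 kcal/mol, 0.6 kcal/mol from the computed 32.2 kcal/mol, inside the class's margin of 0.7 kcal/mol; here the class's rule comes nearer.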